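Which bonds have to be made and which have to be broken in `C[c:3]1[n:8][n:5][cH:2][n:9][n:1]1.CNC(=O)[CH:7]=[CH2:10]>>CNC(=O)[C@@H:7]1[C@@:3]2(C)[N:8]=[N:5][C@H:2]([N:9]=[N:1]2)[CH2:10]1`, and what sits at each reacting atom?

The step drawn here, read from left to right, is a Diels-Alder reaction of an azine with an alkene or allene.

Let us begin with the bonds to be made: C3-C7 and C2-C10 are the two new bonds, each joining a ring carbon of one molecule to an alkene carbon of the other. The ring partner, `C[c:3]1[n:8][n:5][cH:2][n:9][n:1]1`, is a six-membered ring of four nitrogens and two carbons, C3 and C2. The other partner, `[CH2:10]=[CH:7]C(=O)NC`, is an alkene, C7-C10, with a methylamide group on C7.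

Now for what has to be undone. No pair of atoms ends up unbonded; the change lies in the multiple bonding. C7-C10 drops to a single bond. In the ring, C3-N1, C3-N8, N9-C2 and N5-C2 each drop to a single bond, and N1-N9 and N8-N5 each rise to a double bond.

Next, look at the reacting atoms themselves. C3 carries a methyl group and C2 carries a hydrogen. C7 carries a hydrogen beside its methylamide group, and C10 is a methylene end with two hydrogens.

The product side is one molecule, `CNC(=O)[C@H:7]1[CH2:10][C@H:2]2[N:9]=[N:1][C@:3]1(C)[N:8]=[N:5]2`. In it, C3 and C2 are bridgeheads, linked by three bridges of two atoms each: N8-N5, N1-N9 and C7-C10.

Energies, geometries and harmonic frequencies alike come from B3LYP-D3(BJ)/def2-SVP, gas phase; each reaction energy is the difference between the separate, relaxed molecules of the two sides: what the product side has, less what the reactant side has; throughout this class two molecules become one; each species counts as an ideal gas at 1 atm, 298.15 K. In electronic energy the reaction energy is -22.9 kcal/mol, in free energy -3.5 kcal/mol: this step's correction comes to +19.4 kcal/mol. Two molecules end as one, so free motion has turned into vibration: the entropy term alone comes to +16.2 kcal/mol; zero-point energy and thermal enthalpy make up the other +3.2 kcal/mol of the correction. Taking every class together, over 22,021 computed steps in which two molecules become one, none larger than 28 non-hydrogen atoms, the middle one of the corrections is +18.1 kcal/mol; four in five stay between +16.1 kcal/mol and +19.7 kcal/mol; a step of an unknown class can go by this: add 18.1 kcal/mol to its electronic reaction energy, give or take 2.0 kcal/mol. The margin is too narrow for some kinds of joining, though, whose correction is only about 15 kcal/mol. Set apart as this class, 586 counted steps show a median correction of +18.7 kcal/mol, with +17.4 kcal/mol to +20.2 kcal/mol for four in five; this step lies inside that range. On a further step of the class the estimate of the reaction energy in free energy is its electronic reaction energy plus 18.7 kcal/mol, give or take 1.5 kcal/mol (how far that range reaches from its median); a margin here is on the correction alone, not on the reaction energy's own accuracy. For this step the coarser estimate is -4.8 kcal/mol, the computed value -3.5 kcal/mol: 1.3 kcal/mol away, inside the coarser rule's margin of 2.0 kcal/mol. The class's rule on this step: -22.9 kcal/mol plus 18.7 kcal/mol gives -4.2 kcal/mol, 0.7 kcal/mol from the computed -3.5 kcal/mol, inside the class's margin of 1.5 kcal/mol; on this step the class's rule is the closer of the two.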